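`CC(=O)OC[C:1]1=[CH:8][C@H:5](C)[S:6](=O)(=O)[CH2:4]1>>CC(=O)OC[C:1](/[CH:8]=[CH:5]/C)=[CH2:4].O=[S:6]=O`

`C[C@H:5]1[CH:8]=[C:1](OC(F)(F)F)[CH2:4][S:6]1(=O)=O>>C/[CH:5]=[CH:8]/[C:1](OC(F)(F)F)=[CH2:4].O=[S:6]=O`

Taken from left to right as drawn, the one reaction is a cheletropic loss of sulfur dioxide from a 3-sulfolene to a diene and so is the other.

Both members have on the left-hand side one molecule, a five-membered ring of C1, C8, C5, S6 and C4, with a double bond between C1 and C8, two oxygens on S6 and a methyl group on C5. Both have two molecules on the right-hand side: sulfur dioxide, which holds S6 and its two oxygens, and an open-chain diene. The two carbon-sulfur bonds C5-S6 and C4-S6 are gone on the right-hand side. The carbon chain of the diene is C4, C1, C8, C5, with the methyl group on C5. In that chain C5-C8 rises to a double bond and C1-C4 rises to a double bond, while C8-C1 drops to a single bond. The one group that is changed stands on C1, an atom whose bonds change, and it stands there on both sides. In the acetoxymethyl member it is joined to C1 through its methylene carbon, which bears the ester oxygen. In the trifluoromethoxy member it is joined to C1 through its oxygen, which bears the trifluoromethyl group.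

Lower means more negative or less positive, and a lower member is named only where the two differ by more than 1.0 kcal/mol; the structures of reactants and products were optimised once, in the gas phase, and both media use them; the reaction energies compared are electronic ones, from the single level B3LYP-D3(BJ)/def2-SVP; either member's reaction energy is a difference between the separate, relaxed molecules of the two sides: right-hand side less left-hand side.

The acetoxymethyl member has a reaction energy of 8.8 kcal/mol in the gas phase, the trifluoromethoxy member one of 4.8 kcal/mol, so that the trifluoromethoxy member lies 4.0 kcal/mol lower.

The acetoxymethyl member's reaction energy in a conductor-like polarizable continuum model of toluene amounts to 10.6 kcal/mol, the trifluoromethoxy member's to 6.3 kcal/mol; the trifluoromethoxy member's reaction energy is the lower of the two, by 4.3 kcal/mol.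

The difference, the trifluoromethoxy member's reaction energy less the acetoxymethyl member's, is what a formal exchange would cost or give: the trifluoromethoxy member's reaction forwards together with the acetoxymethyl member's backwards.

The shifts from the gas phase to the conductor-like model of toluene are +1.8 kcal/mol (the acetoxymethyl member) and +1.5 kcal/mol (the trifluoromethoxy member); the difference between the two changes by 0.3 kcal/mol, from -4.0 kcal/mol to -4.3 kcal/mol.

For this class the count runs over 365 pairs, which draw on 285 reactions: the median shift of a reaction energy is 1.7 kcal/mol in size, the median change of a difference 0.2 kcal/mol; eight in ten differences change by 0.5 kcal/mol or less; of 269 pairs with a lower member in the gas phase, that member is still the lower in the conductor-like model of toluene in 262, the other one in none, and the call is too close in 7; this pair was itself counted.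

For one more pair from the class, take the difference in the conductor-like model of toluene to be its value in the gas phase: within 0.5 kcal/mol of that value eight times out of ten; the lower member stays the lower in 262 of 269 pairs that can be ranked; one reaction energy alone shifts by 1.7 kcal/mol in the median, at least double the 0.2 kcal/mol of a difference; the accuracy of the continuum model is not what these counts test.

Carried over unchanged, this pair's difference would be off by 0.3 kcal/mol, within the 0.5 kcal/mol allowed; the ranking is the same both times: the trifluoromethoxy member lies lower in the gas phase and in the conductor-like model of toluene.

How often such an estimate holds was counted on some computed cases of the class; for further cases it may hold less often.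

On the same geometries the more reliable ωB97M-V/def2-TZVP gives gas-phase reaction energies of +17.7 kcal/mol for the acetoxymethyl member and +14.2 kcal/mol for the trifluoromethoxy member.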